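The forecaster could see the two drawn molecules, the product, the bonds that change, and the level and medium of the calculation. It could see no energy, no length and no bond order. The structures themselves say a good deal. Partner A is `CC(C)[C:6]#[N+:4][O-:7]`, which bears N4, C6 and O7, and partner B is `[CH2:3]=[C:5](C)[N+](=O)[O-]`, which bears C3 and C5. In partner A an isopropyl group stands on C6, C6 is drawn with a triple bond to N4, and N4 carries a formal positive charge next to the formal negative charge on O7. In partner B the methylene carbon is C3, and C5 bears both a methyl group and a nitro group. The whole change reads `CC(C)[C:6]#[N+:4][O-:7].C[C:5]([N+](=O)[O-])=[CH2:3]>>CC(C)[C:6]1=[N:4][O:7][C@:5](C)([N+](=O)[O-])[CH2:3]1`. C6-C3 forms and O7-C5 forms, so a ring closes. The ring of the product has five members, in the sequence C6, N4, O7, C5, C3. C6-N4 drops to a double bond, and C3-C5 drops to a single bond. In the product C5 has four neighbours other than hydrogen: O7, C3, the methyl carbon and the nitro nitrogen.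

From these structures the forecaster reasoned toward four quantities. The forecaster argued that the nitro group would pull down the empty orbital of the alkene, so that the flow from the three-atom partner into the alkene should be the leading interaction. It reasoned that the carbon-carbon contact should therefore be the tighter of the two at the saddle point. The carbon-oxygen contact was expected to be noticeably longer, because the forecaster mistook the oxygen end for the weaker partner in that leading interaction, though in a nitrile oxide the oxygen is the nucleophilic end, with the larger HOMO coefficient. The forecaster assumed as well that the methyl and nitro groups on the carbon that becomes quaternary would keep the oxygen at a distance. For the barrier the forecaster judged that additions of this kind to such an alkene should cost little above the complex, and that the nitro group should keep the value on the low side of the usual range. It expected the substitution at the quaternary carbon to keep the climb from vanishing. The forecaster concluded that a ring closure giving off much energy should pass its saddle point early on the path.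

The geometry comes first. At the optimised saddle point the reacting atoms form a ring of five atoms, and it shows a C6-C3 distance of 2.14 Å at the transition state. On the carbon-carbon contact, the forecast of 2.15 Å for C6-C3 is 0.01 Å longer than the calculated value and counts as a hit. The other contact of the same structure appears with an O7-C5 distance of 2.37 Å. The forecast of 2.55 Å for O7-C5 is 0.18 Å longer than the calculated value. For scale, the finished ring has a C6-C3 distance of 1.51 Å at the product end of the path and an O7-C5 distance of 1.42 Å.

The height of the saddle point needs a convention: what follows is electronic energy at PBE0-D3(BJ)/def2-TZVP on geometries from B3LYP-D3(BJ)/def2-SVP in the gas phase wherever nothing else is named, with each barrier counted from the complex of the two partners. Between the two ends of the path the calculation finds a reaction energy of -41.3 kcal/mol in electronic energy between the minima at the two ends of the path at PBE0-D3(BJ)/def2-TZVP//B3LYP-D3(BJ)/def2-SVP in the gas phase. The climb to the saddle point comes out as a barrier of 14.0 kcal/mol in electronic energy above the complex of the two partners at PBE0-D3(BJ)/def2-TZVP//B3LYP-D3(BJ)/def2-SVP in the gas phase. Regarding that height, the blind forecast of 12.0 kcal/mol for the barrier in electronic energy above the complex of the two partners at PBE0-D3(BJ)/def2-TZVP//B3LYP-D3(BJ)/def2-SVP in the gas phase lies 2.0 kcal/mol under the calculated value and counts as a hit.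

There remains the place of the saddle point on the path, which is read from bond orders; by bond order is meant the Wiberg bond order in the IAO basis, by charge the IAO charge, at B3LYP-D3(BJ)/def2-SVP. In this measure C6-C3 has made 33% of its change in bond order at the transition state, and O7-C5 has made 19% of its change in bond order. Over both contacts, the two forming bonds have made 26% of their change in bond order on average. As to the position, the blind forecast that the transition state would be early holds: the saddle point is early.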